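In `CC[C:5][O:2]C` the reacting carbon C5 carries an ethyl group and, through O2, a methoxy group, and no hydrogen stands on it. In `CC[SiH3:3]` the silicon Si3 carries an ethyl group and three hydrogens, and H3 is the one that changes its partner.

What do the two molecules become? The reaction as drawn is `CC[C:5][O:2]C.CC[SiH3:3]>>CC[C@@H:5]([O:2]C)[SiH2:3]CC`. Two bonds form, C5-Si3 and C5-H3, and one breaks, Si3-H3. In the product C5 holds four different groups: the ethyl group, the methoxy group, the silicon group with its own ethyl chain, and the former H3. The step drawn here, read from left to right, is an insertion of a singlet carbene into the Si-H bond of a hydrosilane.

On which structures do the energies stand? The saddle point and the minima on both sides were optimised at B3LYP-D3(BJ)/def2-SVP in gas phase. Every other level below is a single point on those structures. Two questions are open: how high is the barrier, and how far does its number differ from level to level?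

How high is it at the level of those structures? Energies are given in electronic energy at B3LYP-D3(BJ)/def2-SVP in the gas phase and a barrier is counted from the complex of the two partners, unless something else is named. For this step the calculation finds a 1.9 kcal/mol barrier at B3LYP-D3(BJ)/def2-SVP in the gas phase, in electronic energy, above the complex of the two partners. The path ends in the product, with a reaction energy of -67.5 kcal/mol at B3LYP-D3(BJ)/def2-SVP in the gas phase, in electronic energy, between the minima at the two ends of the path.

What part does the dispersion term play in that barrier? At B3LYP-D3(BJ)/def2-SVP, in electronic energy, the D3(BJ) dispersion term lowers the barrier, counted from the complex of the two partners, by 2.0 kcal/mol. Next comes B3LYP/def2-SVP, which leaves this term out and keeps the basis set. Here the structures carry a 3.9 kcal/mol barrier at B3LYP/def2-SVP//B3LYP-D3(BJ)/def2-SVP in the gas phase, in electronic energy, above the complex of the two partners. The two ends of the path stand apart by a reaction energy of -65.8 kcal/mol at B3LYP/def2-SVP//B3LYP-D3(BJ)/def2-SVP in the gas phase, in electronic energy, between the minima at the two ends of the path.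

What does another basis set give, with the dispersion term kept? That question goes to B3LYP-D3(BJ)/6-31G(d), a single point on the same structures. Its barrier is a 1.7 kcal/mol barrier at B3LYP-D3(BJ)/6-31G(d)//B3LYP-D3(BJ)/def2-SVP in the gas phase, in electronic energy, above the complex of the two partners. For the two ends of the path it gives a reaction energy of -66.6 kcal/mol at B3LYP-D3(BJ)/6-31G(d)//B3LYP-D3(BJ)/def2-SVP in the gas phase, in electronic energy, between the minima at the two ends of the path. In electronic energy in the gas phase, the change from B3LYP-D3(BJ)/def2-SVP to B3LYP-D3(BJ)/6-31G(d)//B3LYP-D3(BJ)/def2-SVP moves the barrier, counted from the complex of the two partners, by 0.2 kcal/mol: the two values count as about the same.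

One level remains, and it differs in functional and basis set alike. How far does its barrier stand from the one on which this account began? On the same geometries the calculation gives a 3.7 kcal/mol barrier at ωB97X-D/6-311+G(d,p)//B3LYP-D3(BJ)/def2-SVP in the gas phase, in electronic energy, above the complex of the two partners. Between the two ends of the path it places a reaction energy of -67.8 kcal/mol at ωB97X-D/6-311+G(d,p)//B3LYP-D3(BJ)/def2-SVP in the gas phase, in electronic energy, between the minima at the two ends of the path. In electronic energy in the gas phase, the change from B3LYP-D3(BJ)/def2-SVP to ωB97X-D/6-311+G(d,p)//B3LYP-D3(BJ)/def2-SVP raises the barrier, counted from the complex of the two partners, by 1.8 kcal/mol.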